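`C[S@:4](=[O:8])[CH:1]1CC(C#N)(C#N)[CH2:3]1`

The bonds at stake are H3-O8, which has to be made, and H3-C3 and C1-S4, which have to be broken, in `C[S@:4](=[O:8])[CH:1]1CC(C#N)(C#N)[CH2:3]1>>C[S:4][OH:8].N#CC1(C#N)C[CH:1]=[CH:3]1`.

As drawn, from left to right, this step is a sulfoxide syn elimination.

What is the reactant? It is `C[S@](=O)C1CC(C#N)(C#N)C1`, a cyclobutane with a sulfinyl group on one ring carbon.

What sits at the ring carbons that react? C1 bears S4 and one hydrogen, and its other ring neighbour is a methylene carbon. C3 bears H3 and one further hydrogen, and its other ring neighbour is the carbon with the two cyano groups.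

What does the sulfur carry? S4 bears a methyl group and O8, drawn with a double bond, and it is a stereocentre as drawn.

Where does H3 end up? It leaves C3 and ends on O8.

What is new in the products? C3-C1 rises to a double bond. The ring compound is now the cyclobutene `N#CC1(C#N)[CH:3]=[CH:1]C1`, with one hydrogen on each of C1 and C3. The other product is `C[S:4][OH:8]`, in which O8 bears the former H3 and is singly bound to S4.

Gas phase, electronic energies, barriers from the reactant at its lowest located minimum; the geometries come from B3LYP-D3(BJ)/def2-SVP. This step's barrier reads 26.6 kcal/mol at B3LYP-D3(BJ)/def2-SVP and 38.2 kcal/mol at ωB97M-V/def2-TZVP, a move by +11.6 kcal/mol. The median move among 121 steps of its class computed alike is +12.1 kcal/mol; the middle eight tenths reach from +10.0 kcal/mol to +14.5 kcal/mol: this step lies inside that span. For a next step computed alike, put the ωB97M-V/def2-TZVP barrier at the B3LYP-D3(BJ)/def2-SVP barrier plus the class's median, allowance 2.4 kcal/mol: eight of ten or more of the counted steps lay inside. Left as they are, this step's two barriers are 11.6 kcal/mol apart; adding the median gives 38.7 kcal/mol and leaves 0.5 kcal/mol: within the allowance. The 121 steps counted do not include this step.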